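`CC(C)(C1CCC1)[S@H+:6][SiH2-:2]`

Start at sulfur. S6 carries a formal positive charge and three neighbours: the hydrogen H6, the silicon Si2 and a carbon that has no hydrogen on it. That carbon bears two methyl groups and a cyclobutyl ring, a ring of four carbons. Si2 carries a formal negative charge and two hydrogens of its own. The two charges sit on neighbouring atoms, so the species as a whole is neutral.

The reaction as drawn is `CC(C)(C1CCC1)[S@H+:6][SiH2-:2]>>CC(C)(C1CCC1)[S:6][SiH3:2]`.

The step drawn here, read from left to right, is a shift of a hydrogen from sulfur to silicon in the Lewis adduct of a silylene with a single thiol molecule, the second half of the insertion into the S-H bond, computed in the gas phase.

Comparing the two sides, H6 moves from S6 to Si2: Si2-H6 forms and S6-H6 breaks. On the right-hand side the formal charges are gone, Si2 carries three hydrogens and S6 carries none. The carbon with its two methyl groups and the cyclobutyl ring stays on S6, and S6 and Si2 stay joined. What the drawing leaves open is where the transition state lies, how high it stands, and how much of the bond change is done there.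

Answers in numbers need a convention. What follows is electronic energy at B3LYP-D3(BJ)/def2-SVP in the gas phase, with each barrier counted from the minimum at the reactant end of the path, wherever nothing else is named. The bond orders are of Wiberg's kind, in the IAO basis.

The atom to follow is H6, with its distances to Si2 and S6. For this atom, the point at 1% of the stretch of the path in which the bonds change has an electronic energy at B3LYP-D3(BJ)/def2-SVP in the gas phase of 9.6 kcal/mol above the minimum at the reactant end of the path, with 2.29 Å for Si2-H6 (bond order 0.05), 1.36 Å for S6-H6 (0.92).

H6 has to cross from S6 to Si2 somewhere on this path. Where does the transition state lie? The transition state is reached at 62% of the stretch of the path in which the bonds change.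

How high is the climb to reach it? The calculation gives a barrier of 17.1 kcal/mol above the minimum at the reactant end of the path, in electronic energy at B3LYP-D3(BJ)/def2-SVP in the gas phase. Beside it stands a barrier of 20.9 kcal/mol above the minimum at the reactant end of the path, in electronic energy at ωB97M-V/def2-TZVP//B3LYP-D3(BJ)/def2-SVP in the gas phase.

Is the transition state early, central or late in its bonds? At the transition state the two forming and breaking bonds stand, on average, at 59% of their change in bond order; under 40% counts as early and over 60% as late, so it is central; the per cent of the stretch measures something else, the place on the way. Along the path the bonds change in one stage.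

Beyond the transition state the same three atoms stay in view: Si2, H6 and S6. For these atoms, the point at 75% of the stretch of the path in which the bonds change has an electronic energy at B3LYP-D3(BJ)/def2-SVP in the gas phase of 16.1 kcal/mol above the minimum at the reactant end of the path, with 1.57 Å for Si2-H6 (bond order 0.69), 1.77 Å for S6-H6 (0.28). From the point at 75% of that stretch the energy has 58.1 kcal/mol yet to fall to the minimum at the product end of the path. The whole step has a -42.0 kcal/mol reaction energy between the minima at the two ends of the path, in electronic energy at B3LYP-D3(BJ)/def2-SVP in the gas phase.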